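The forecaster thought at once of a ring opening with a hydrogen shift built into it. The starting material `C/N=C1/C[O:3][CH2:8][O:9]1` is a five-membered ring in which C8 sits between two oxygens, O3 and O9, and carries H8. On the way to `C/N=C(/C[O+:3]=[CH-:8])[OH:9]` the bond C8-O9 breaks, the bond C8-H8 breaks, and the bond O9-H8 forms. O9 ends up as a hydroxyl oxygen on the carbon that bears the imine nitrogen, and C8 stays attached to O3 alone, drawn with a formal negative charge next to a positive O3. The three reacting atoms C8, H8 and O9 make up a three-membered ring at the transition state.

The forecaster reasoned that a hydrogen passing from a carbon to a neighbouring oxygen would be an awkward motion when that oxygen is leaving the carbon in the same step. It reasoned that the divalent carbon left behind would be costly, so the barrier should be very high. The forecaster thought that O3 could feed lone-pair density toward C8, and it thought that this help would make the product reachable. The forecaster held that the hydroxyl group made at O9 would be conjugated with the imine double bond, so O9 should accept the hydrogen willingly enough. In the forecaster's view neither effect would pay for cutting a bond to hydrogen and a bond to oxygen in one motion. The forecaster argued that the step should cost energy overall, so the transition state should look like the product. It expected C8-O9 to be stretched a long way at that point, and it expected O9-H8 to be close to its final length.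

Now to what the calculation gives, starting with geometry. In the ring, the calculation puts C8-O9 at 1.42 Å at the reactant end of the path and C8-H8 at 1.10 Å. At the saddle point it finds O9-H8 at 1.19 Å and C8-H8 at 1.34 Å and C8-O9 at 2.15 Å at the transition state. In the opened product the calculation gives O9-H8 at 0.97 Å at the product end of the path. As for the course of the reaction, the path runs in one stage.

How far has each bond changed at the top? A word on definitions is needed here: the bond orders are of Wiberg's kind, in the IAO basis and the charges are IAO charges, at B3LYP-D3(BJ)/def2-SVP. By this count the calculation gives O9-H8 with a bond order of 0.43 at the transition state and C8-H8 with a bond order of 0.47. For the two bonds that C8 gives up, the bond order of C8-H8 at the transition state, 0.47, is larger than that of C8-O9, 0.40. The remaining link of C8 to the ring atoms appears as O3-C8 with a bond order of 1.34 at the transition state. Expressed as progress, on average the three forming and breaking bonds stand at 53% of their change in bond order, and the calculation also gives a synchronicity of 0.96 at the transition state.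

The charges tell what kind of hydrogen is travelling. The calculation finds H8 with a charge of 0.15 e at the reactant end of the path and then H8 with a charge of 0.29 e at the transition state. For the carbon it leaves, the calculation gives C8 with a charge of 0.16 e at the reactant end of the path and then C8 with a charge of -0.05 e at the transition state. The receiving oxygen is found as O9 with a charge of -0.36 e at the reactant end of the path and as O9 with a charge of -0.45 e at the transition state.

What does the whole motion cost? For the energies, the level is ωB97M-V/def2-TZVP//B3LYP-D3(BJ)/def2-SVP in the gas phase and the energies are given in electronic energy, unless something else is named; a barrier is counted from the minimum at the reactant end of the path. The calculation gives a barrier of 84.5 kcal/mol in electronic energy above the minimum at the reactant end of the path at ωB97M-V/def2-TZVP//B3LYP-D3(BJ)/def2-SVP in the gas phase. The opened product lies at a reaction energy of 63.7 kcal/mol in electronic energy between the minima at the two ends of the path at ωB97M-V/def2-TZVP//B3LYP-D3(BJ)/def2-SVP in the gas phase. How much does the choice of method matter for the climb? The calculation shows that on this one geometry the barrier in electronic energy above the minimum at the reactant end of the path in the gas phase comes to 81.4 kcal/mol at B3LYP-D3(BJ)/def2-SVP, 87.0 kcal/mol at M06-2X/def2-TZVP and 84.5 kcal/mol at ωB97M-V/def2-TZVP.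

That leaves the four items to which the forecaster committed itself. On the height of the climb, the blind forecast of 78.0 kcal/mol for the barrier in electronic energy above the minimum at the reactant end of the path at ωB97M-V/def2-TZVP//B3LYP-D3(BJ)/def2-SVP in the gas phase came out 6.5 kcal/mol too low. On the new bond to hydrogen, the blind forecast of 1.20 Å for O9-H8 at the transition state came out 0.01 Å too long, which counts as a hit. On the ring bond that opens, the forecast of 2.05 Å for C8-O9 came out 0.10 Å too short, which counts as a hit. On where the saddle point lies along the path, the blind forecast that the transition state would be late does not hold: this is a central transition state.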